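Here is the step I mean, `[CH:8]#[N+:2][CH2-:7].Clc1cccc(C[C:4]#[CH:3])c1>>Clc1cccc(C[C:4]2=[CH:3][CH:8]=[N:2][CH2:7]2)c1`: how high is the barrier, and how far along are the new bonds at the top of the climb?

On seeing these structures the forecaster pictured a linear dipole adding across a triple bond to close a ring. Let us read the drawing slowly with that picture beside it. Read from end to end, the left-hand molecule is a chain of three heavy atoms, C8, N2 and C7, with N2 in the middle. C8 is joined to N2 by a triple bond, and N2 carries the formal positive charge. C7 is bonded to N2 and carries the formal negative charge. The other molecule ends in a triple bond between C3 and C4: C3 is the terminal carbon, and C4 bears a methylene group leading to a benzene ring with a chlorine on it. Two bonds form, C8-C3 and C7-C4. The product holds a five-membered ring. In the product as drawn, C3 and C4 are joined by a double bond, and C8 is joined to N2 by a double bond.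

The step drawn here, read from left to right, is a 1,3-dipolar cycloaddition of a nitrile ylide to an alkyne.

Partner A is `[CH:8]#[N+:2][CH2-:7]`, which bears N2, C7 and C8, and partner B is `[CH:3]#[C:4]Cc1cccc(Cl)c1`, which bears C3 and C4.

Now back to the forecaster. The forecaster judged partner A a very reactive dipole with a filled orbital of high energy concentrated on C7, but was probably mistaken about the site: in this nitrile ylide that orbital is usually held to be largest on C8. The forecaster judged partner B an unactivated alkyne. The forecaster thought the chlorine could exert only a small pull across the methylene. Having placed that orbital on C7, the forecaster reasoned that the main interaction would be donation from C7 into the alkyne. The forecaster concluded that C7-C4 would be clearly shorter than C8-C3 at the transition state, with both forming bonds still long. The forecaster argued that the high-lying dipole and the small orbital gap should make the barrier low for a cycloaddition. The forecaster expected a strongly exothermic reaction, and it reasoned that the transition state should lie early.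

Keep those expectations in mind; each one meets its answer at its own number. You asked for the height of the climb, and that comes next.

Here the level is ωB97M-V/def2-TZVP//B3LYP-D3(BJ)/def2-SVP in the gas phase, energies are told in electronic energy and a barrier is measured from the separated molecules, save where something else is named. On the geometries optimised at B3LYP-D3(BJ)/def2-SVP, the saddle point's and those of the minima on both sides, the barrier in electronic energy above the separated molecules in the gas phase comes to 6.3 kcal/mol at B3LYP-D3(BJ)/def2-SVP, 11.0 kcal/mol at B3LYP/6-31G(d), 4.6 kcal/mol at B3LYP-D3(BJ)/6-31G(d), 10.1 kcal/mol at ωB97X-D/def2-TZVP and 8.8 kcal/mol at ωB97M-V/def2-TZVP. The blind forecast of 7.0 kcal/mol for the barrier in electronic energy above the separated molecules at ωB97M-V/def2-TZVP//B3LYP-D3(BJ)/def2-SVP in the gas phase turned out 1.8 kcal/mol too low, which counts as a hit.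

Before the geometry, take the two sides of the drawing: between them stands a reaction energy of -95.8 kcal/mol in electronic energy between the separate, relaxed molecules of the two sides at ωB97M-V/def2-TZVP//B3LYP-D3(BJ)/def2-SVP in the gas phase.

Now your second question, the geometry at the transition state. We take the new bonds one at a time. The optimised structure has C8-C3 measuring 2.42 Å at the transition state. The forecast of 2.50 Å for C8-C3 turned out 0.08 Å too long, which counts as a hit. The other new bond comes out with C7-C4 measuring 2.47 Å. The forecast of 2.20 Å for C7-C4 turned out 0.27 Å too short. C7-C4 at the transition state, 2.47 Å, is longer than C8-C3, 2.42 Å. For scale, the finished ring has C8-C3 measuring 1.47 Å at the product end of the path and C7-C4 measuring 1.51 Å.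

Lengths alone give only part of the answer, and we need a second measure as well. By bond order is meant the Wiberg bond order in the IAO basis, by charge the IAO charge, at B3LYP-D3(BJ)/def2-SVP. The bond order of C8-C3 at the transition state, 0.23, and that of C7-C4, 0.21, are about the same. The same structure also carries a C3-C4 bond order of 2.63 at the transition state and an N2-C7 bond order of 1.47.

Next comes the flow of charge, which you did not ask about but which belongs to the same structure. Between the two molecules, partner A has given up 0.09 e of charge at the transition state, and partner B has taken up 0.09 e of charge at the transition state.

That leaves the last part of your question, how far along the new bonds stand. C8-C3 stands at 20% of its change in bond order at the transition state, and C7-C4 stands at 21% of its change in bond order. The two forming bonds have made 20% of their change in bond order on average. At the transition state, C7-C4 and C8-C3 are about equally far along. The path has a single stage, and along the path C7-C4 and C8-C3 change together. The blind forecast that the transition state would be early holds: this is an early transition state.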